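`C/[CH:4]=[C:5](\O)[CH:2]=[O:1]`

C2-C4 and C5-O1 to be made, C5-C4 and C2-O1 to be reduced to single bonds: what barrier does this cost in `C/[CH:4]=[C:5](\O)[CH:2]=[O:1]>>C[C@H:4]1[C@@H:2]2[O:1][C@@:5]21O`? The class of this step gathers steps that start from one molecule, drawn from a public data set and recomputed alike, in each of which, as here, a carbon-carbon bond forms, a carbon-oxygen bond forms, a carbon-carbon double bond becomes a single bond and a carbon-oxygen double bond becomes a single bond. For the class it counts which bonds change and which of them share an atom, nothing else in the molecule; no member has more than 9 non-hydrogen atoms. The reactant is an open chain of four carbons, a hydroxy enal. C4 carries the methyl group and one hydrogen and is double-bonded to C5. C5 carries the hydroxyl group and is bonded to C2, the aldehyde carbon. C2 carries one hydrogen and is double-bonded to O1. As drawn, the methyl group and the hydroxyl group stand on the same side of the carbon-carbon double bond. The product is an isomer of the reactant. C2-C4 forms between the aldehyde carbon and the alkene carbon that carries the methyl group. C5-O1 forms between the carbon that carries the hydroxyl group and the aldehyde oxygen. C5-C4 drops to a single bond, and C2-O1 drops to a single bond. What is new is a bicycle: a three-membered ring of C2, C4 and C5 and a three-membered ring of C2, O1 and C5, with C2 and C5 common to both. O1 now bears two carbons, C5 bears three ring bonds and the hydroxyl group, and the product is drawn with a defined configuration at C2, C4 and C5. Both barriers are electronic energies in the gas phase, counted from the minimum at the reactant end of the path, on geometries from B3LYP-D3(BJ)/def2-SVP. From M06-2X/def2-TZVP to ωB97M-V/def2-TZVP this step's barrier goes from 84.6 kcal/mol to 83.0 kcal/mol: by -1.6 kcal/mol. The class's own record, 118 steps computed alike: a median move of -1.8 kcal/mol, eight of ten from -2.7 kcal/mol to -0.7 kcal/mol: this step lies inside that span. An estimate for a next step of the class computed alike: its barrier at M06-2X/def2-TZVP and the class's median on top, 1.1 kcal/mol either way, for the barrier at ωB97M-V/def2-TZVP; eight of ten or more of the counted steps bear that out. This step's own two misses: 1.6 kcal/mol with nothing added, 0.2 kcal/mol with the median added (82.8 kcal/mol against 83.0 kcal/mol); the second is within the allowance. The 118 steps counted include this step.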